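I begin with the drawing: `CCS[C@H]1C[C@H:2]2[CH:5]=[CH:7][C@@H:1]1[C:8](=O)[O:9]2>>O=[C:8]=[O:9].CCS[C@H]1C[CH:2]=[CH:5][CH:7]=[CH:1]1`. C1 carries the carbonyl carbon C8. C2 carries the ring oxygen O9. C8 and O9 are bonded to each other, and this lactone unit bridges C1 and C2. The carbon ring of the reactant has six members. The ethylthio group sits on the ring carbon next to C1. A methylene stands next to C2. On the other side, C7 is bonded to C1 and C5 is bonded to C2, and a double bond joins C5 and C7.

Now I commit to the bonds. C1-C8 breaks. C2-O9 breaks. C8 and O9 leave as carbon dioxide, and O9-C8 rises to a double bond. C1-C7 rises to a double bond. C5-C2 rises to a double bond. C7-C5 drops to a single bond. The ring remains as a cyclohexadiene, with the ethylthio group on the same carbon.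

The step drawn here, read from left to right, is a retro-Diels-Alder loss of carbon dioxide from the bicyclic adduct of a 2-pyrone and an alkene.

What should this cost? The forecaster reasoned that both bonds would break in one concerted event. It reasoned that the lactone bridge would push the reactant up in energy and make the step easier. And the energy of the whole step? The forecaster weighed the two sigma bonds lost against the two pi bonds gained. It expected one new pi bond to sit in the very stable carbon dioxide and the other to extend conjugation in the ring. It expected relief at the bridge and a gain in fragments to help as well. The forecaster concluded that the products would lie under the reactant in electronic energy.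

Now I need an energy. What follows is electronic energy at ωB97M-V/def2-TZVP on geometries from B3LYP-D3(BJ)/def2-SVP in the gas phase wherever nothing else is named, with each barrier counted from the reactant at its lowest located minimum. I go to the saddle point and take the climb first. The calculation finds a barrier in electronic energy above the reactant at its lowest located minimum at ωB97M-V/def2-TZVP//B3LYP-D3(BJ)/def2-SVP in the gas phase that comes to 38.2 kcal/mol. The blind forecast of 28.0 kcal/mol for the barrier in electronic energy above the reactant at its lowest located minimum at ωB97M-V/def2-TZVP//B3LYP-D3(BJ)/def2-SVP in the gas phase lies 10.2 kcal/mol under the calculated value.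

From where else can I count? The minimum at the reactant end of the path is a starting point of its own. That start gives a barrier in electronic energy above the minimum at the reactant end of the path at ωB97M-V/def2-TZVP//B3LYP-D3(BJ)/def2-SVP in the gas phase that comes to 36.1 kcal/mol.

Next I keep every geometry and swap only the level. With the saddle point and the minima on both sides kept as optimised at B3LYP-D3(BJ)/def2-SVP, the barrier in electronic energy above the reactant at its lowest located minimum in the gas phase comes to 30.4 kcal/mol at B3LYP-D3(BJ)/def2-SVP, 31.8 kcal/mol at B3LYP/6-31G(d), 38.6 kcal/mol at M06-2X/def2-TZVP and 38.2 kcal/mol at ωB97M-V/def2-TZVP. I take the shifts one by one, each against the level of the geometry. Going from B3LYP-D3(BJ)/def2-SVP to B3LYP/6-31G(d)//B3LYP-D3(BJ)/def2-SVP, in electronic energy in the gas phase, raises the barrier, counted from the reactant at its lowest located minimum, by 1.4 kcal/mol. Now the second shift. Going from B3LYP-D3(BJ)/def2-SVP to M06-2X/def2-TZVP//B3LYP-D3(BJ)/def2-SVP, in electronic energy in the gas phase, raises the barrier, counted from the reactant at its lowest located minimum, by 8.2 kcal/mol.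

Last I follow the step to its end. The path has a reaction energy of -9.1 kcal/mol in electronic energy between the minima at the two ends of the path at ωB97M-V/def2-TZVP//B3LYP-D3(BJ)/def2-SVP in the gas phase. It also has a reaction energy of -12.8 kcal/mol in electronic energy between the minima at the two ends of the path at B3LYP-D3(BJ)/def2-SVP in the gas phase. The separated sides give a reaction energy of -3.5 kcal/mol in electronic energy between the separate, relaxed molecules of the two sides at ωB97M-V/def2-TZVP//B3LYP-D3(BJ)/def2-SVP in the gas phase. The blind forecast of -15.0 kcal/mol for the reaction energy in electronic energy between the separate, relaxed molecules of the two sides at ωB97M-V/def2-TZVP//B3LYP-D3(BJ)/def2-SVP in the gas phase lies 11.5 kcal/mol under the calculated value.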